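Structures first: `C[B@@H-:3](C1OCCO1)[N+:5](C)=[CH2:4]>>C[B:3](C1OCCO1)[N:5](C)[CH3:4]`. On the left, B3 carries four different groups: a methyl group, H3, N5 and a carbon of a saturated ring. That ring has five members, two of them oxygen, and the carbon bound to boron stands between the two oxygens. N5 carries a methyl group and B3, and it is doubly bonded to the methylene end C4. The formal charges on the left are plus on N5 and minus on B3. As drawn, from left to right, this step is a hydride shift from boron to carbon in the Lewis adduct of a borane and an imine. The step starts from the Lewis adduct of the borane and the imine, and the B-N bond stays; the saddle point and the path are computed here for that adduct alone, in the gas phase. Bonds, for my own reference: H3 passes from B3 to C4, where H3-C4 forms and B3-H3 breaks. C4-N5 drops to a single bond. C4 is a methyl group on the right, and N5 there carries two methyl groups and B3. B3 on the right holds three groups and no hydrogen. The product as drawn has no formal charges. The level is B3LYP-D3(BJ)/def2-SVP throughout, and the kind of energy is electronic; each barrier stands above the reactant at its lowest located minimum; every structure stays as optimised in the gas phase; a solvent model changes the energy alone. This step's barrier is 32.2 kcal/mol in the gas phase and 33.5 kcal/mol in a conductor-like polarizable continuum model of acetonitrile, a shift of +1.3 kcal/mol with the change of medium. With 108 steps of this class counted, the median shift of the barrier is +2.7 kcal/mol; eight of ten lie between +1.9 kcal/mol and +3.3 kcal/mol; this step is one of the counted; it lies below that span. When a further step of the class is taken up, add 2.7 kcal/mol to its barrier in the gas phase to estimate the one in the conductor-like model of acetonitrile; the margin that goes with the estimate is 0.8 kcal/mol (so far does the span reach from its median); the margin speaks of the shift alone and leaves open whether the continuum model is right. On the present step 32.2 kcal/mol plus 2.7 kcal/mol comes out at 34.9 kcal/mol, beside 33.5 kcal/mol computed in the conductor-like model of acetonitrile; the gap, 1.4 kcal/mol, lies outside the margin; with nothing added the gap would be 1.3 kcal/mol: on this step the rule does worse than leaving the barrier as it is.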